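Start with what the forecaster had on the desk: the structures, the bonds that change, the level, the medium and the question asked. It saw no number of the calculation, so every figure it named had to come from reading the drawing. You can read the same drawing now: `COc1cccc([C:4]([CH2:9][O:3][CH:7]=[CH2:6])=[CH2:2])c1>>COc1cccc([C:4](=[CH2:9])[CH2:2][CH2:6][CH:7]=[O:3])c1`.

As drawn, from left to right, this step is a Claisen-type [3,3]-sigmatropic rearrangement of an allyl vinyl or allyl aryl ether, sulfide or amine.

Walk along the chain and name the atoms. C6 is the methylene end of the vinyl group, and it is joined to C7. C7 carries O3, O3 is joined to C9, and C9 is joined to C4. C4 bears the methoxyphenyl ring and a double bond to the methylene carbon C2. What has to happen? C6-C2 forms and O3-C9 breaks. The question concerned the boat path, in which the six atoms C2, C4, C9, O3, C7 and C6 lie roughly as in the boat form of cyclohexane, and not as in its chair form.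

What can you reason from this alone? The forecaster reasoned that trading a carbon-oxygen single bond and a carbon-carbon double bond for a carbonyl and a carbon-carbon single bond would be strongly downhill. It reasoned that bond making and bond breaking would run in concert with both partial bonds long, and it concluded that the transition state would be central. The forecaster thought that the aryl ring on C4 would conjugate with the growing double bond toward C9, and that this should lower the barrier. It reasoned that the methoxy group would act mainly through a small inductive effect from its meta position. The forecaster expected the boat to lie above the chair. It reasoned upward from a chair barrier for an aryl-stabilized system to arrive at its boat barrier. The forecaster expected C6-C2 to be long at the saddle point and O3-C9 to be somewhat shorter, since the ether oxygen should allow the cleavage to progress.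

Now to the calculation, and first you need its ground rules: the level is ωB97X-D/def2-SVP//B3LYP-D3(BJ)/def2-SVP in the gas phase and the energies are given in free energy (low modes after Grimme, 1 M), unless something else is named; a barrier is counted from the reactant at its lowest located minimum. How far apart do the two sides lie? The calculation gives a reaction energy of -20.4 kcal/mol in free energy (low modes after Grimme, 1 M) between the separate, relaxed molecules of the two sides at ωB97X-D/def2-SVP//B3LYP-D3(BJ)/def2-SVP in the gas phase.

How high is the climb? With the saddle point and the minima on both sides kept as optimised at B3LYP-D3(BJ)/def2-SVP, the barrier in free energy (low modes after Grimme, 1 M) above the reactant at its lowest located minimum in the gas phase comes to 28.9 kcal/mol at B3LYP-D3(BJ)/def2-SVP, 32.2 kcal/mol at PBE0-D3(BJ)/def2-SVP, 31.0 kcal/mol at PBE0-D3(BJ)/def2-TZVP, 33.6 kcal/mol at ωB97X-D/6-311+G(d,p) and 35.8 kcal/mol at ωB97X-D/def2-SVP. The blind forecast of 30.5 kcal/mol for the barrier in free energy (low modes after Grimme, 1 M) above the reactant at its lowest located minimum at ωB97X-D/def2-SVP//B3LYP-D3(BJ)/def2-SVP in the gas phase was 5.3 kcal/mol too low.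

Next, the geometry of the saddle point. Take C6-C2: the product has a C6-C2 distance of 1.54 Å at the product end of the path, and the saddle point has a C6-C2 distance of 2.38 Å at the transition state. The forecast of 2.25 Å for C6-C2 was 0.13 Å too short, which counts as a hit.

Turn to O3-C9: the reactant has an O3-C9 distance of 1.42 Å at the reactant end of the path, and the saddle point has an O3-C9 distance of 1.95 Å at the transition state. The forecast of 1.95 Å for O3-C9 was exactly right, which counts as a hit.

What do the electrons do meanwhile? The charges are IAO charges and the bond orders are of Wiberg's kind, in the IAO basis, at B3LYP-D3(BJ)/def2-SVP. At the oxygen of the breaking bond you find a charge of -0.33 e on O3 at the reactant end of the path and a charge of -0.42 e on O3 at the transition state. Its carbon partner has a charge of -0.04 e on C9 at the reactant end of the path and a charge of -0.12 e on C9 at the transition state. On the forming side, the vinyl end has a charge of -0.40 e on C6 at the reactant end of the path and a charge of -0.33 e on C6 at the transition state. The methylene end has a charge of -0.30 e on C2 at the reactant end of the path and a charge of -0.22 e on C2 at the transition state.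

Look around the ring as drawn. C7-O3 and C9-C4 rise to double bonds, and C6-C7 and C4-C2 drop to single bonds. For the first pair, the saddle point has a bond order of 1.40 for C7-O3 and a bond order of 1.36 for C9-C4. For the second pair, it has a bond order of 1.52 for C6-C7 and a bond order of 1.48 for C4-C2.

And the two bonds that form and break? The calculation has a bond order of 0.31 for C6-C2 and a bond order of 0.41 for O3-C9. C6-C2 has covered 31% of the way to its product bond order, and O3-C9 has covered 56% of the way to its product bond order. At the transition state, O3-C9 is further along than C6-C2, and along the path O3-C9 changes before C6-C2. Along the path the bonds change in one stage. On average the two forming and breaking bonds stand at 44% of their change in bond order at the transition state. That brings you to the position of the saddle point on the path: the blind forecast that the transition state would be central holds: the transition state is central.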